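Notes to self, forecast part first. The forecaster could see the structures, the bonds that change, the level, the medium and the question; every number of the calculation stayed hidden from it.

The reaction as drawn: `C/[N+:4]([CH2-:2])=[CH:8]\[C:6](C)=O.CC[C:3]#[C:9]C>>CC[C:3]1=[C:9](C)[C@@H:8]([C:6](C)=O)[N:4](C)[CH2:2]1`. The step drawn here, read from left to right, is a 1,3-dipolar cycloaddition of an azomethine ylide to an alkyne. Partner A is `[CH2-:2]/[N+:4](C)=[CH:8]/[C:6](C)=O`, which bears C2, N4, C6 and C8, and partner B is `C[C:9]#[C:3]CC`, which bears C3 and C9.

Reading the drawing: in partner A, N4 carries the positive formal charge and a methyl group, C2 is the methylene end with the negative formal charge, and C8 carries the acetyl group through C6. In partner B, C3 bears an ethyl group, C9 bears a methyl group, and C9-C3 is a triple bond. Two bonds form in the same step, C2-C3 and C8-C9. C9-C3 is drawn double on the right. The product is a five-membered ring holding one nitrogen atom.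

The forecaster reasoned that the acetyl group on C8 would stabilise the ylide and lower the energy of its filled orbital. The forecaster expected the dipole to react mainly as a nucleophile through C2. The forecaster judged that the two alkyl groups on the alkyne would mildly raise its filled orbital and give no acceptor to pull electrons from the dipole. The forecaster concluded that this pairing should have a barrier above those of ylide additions to electron-poor partners. The forecaster guessed a value for the electronic activation energy from that comparison.

For the geometry, the forecaster expected the forming bond C2-C3 to be the shorter of the two at the transition state, since C2 should carry the bulk of the negative charge and no substituent. The forecaster expected C8-C9 to stay longer at that point, given the acetyl group and the developing stereocentre on C8. The forecaster guessed a distance for each of the two.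

The forecaster reasoned that forming two strong sigma bonds from a triple bond and a charge-separated ylide should release a great deal of energy. The forecaster expected the transition state to lie on the reactant side of the path, with long forming bonds and a nearly intact alkyne. That should make it an early transition state, in the forecaster's view.

Now the calculation. Unless something else is named, barriers are counted from the separated molecules and given in electronic energy, in the gas phase, at ωB97M-V/def2-TZVP//B3LYP-D3(BJ)/def2-SVP.

Start with the frontier orbitals of the partners. Partner A has the HOMO of partner A at -5.2 eV at B3LYP-D3(BJ)/def2-SVP and the LUMO of partner A at -1.5 eV at B3LYP-D3(BJ)/def2-SVP. Partner B has the HOMO of partner B at -6.7 eV at B3LYP-D3(BJ)/def2-SVP and the LUMO of partner B at 1.2 eV at B3LYP-D3(BJ)/def2-SVP. Pairing these across, the gap from the HOMO of partner A to the LUMO of partner B at B3LYP-D3(BJ)/def2-SVP, 6.4 eV, is larger than the gap from the HOMO of partner B to the LUMO of partner A at B3LYP-D3(BJ)/def2-SVP, 5.3 eV.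

Bringing the partners into their transition-state shapes costs energy, and the electronic distortion energy of partner B at B3LYP-D3(BJ)/def2-SVP in the gas phase, 11.0 kcal/mol, is larger than that of partner A, 8.5 kcal/mol. Between the distorted partners the calculation has an electronic interaction energy of -15.4 kcal/mol between the two distorted partners at the transition state at B3LYP-D3(BJ)/def2-SVP in the gas phase. The 8.5 kcal/mol of electronic energy to distort partner A, the 11.0 kcal/mol of electronic energy to distort partner B and the electronic interaction energy of -15.4 kcal/mol between them add up to the barrier of 4.1 kcal/mol in electronic energy above the separated molecules at B3LYP-D3(BJ)/def2-SVP in the gas phase.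

The headline barrier is a 7.5 kcal/mol barrier in electronic energy above the separated molecules at ωB97M-V/def2-TZVP//B3LYP-D3(BJ)/def2-SVP in the gas phase. The blind forecast of 14.0 kcal/mol for the barrier in electronic energy above the separated molecules at ωB97M-V/def2-TZVP//B3LYP-D3(BJ)/def2-SVP in the gas phase was 6.5 kcal/mol too high. The full step carries a reaction energy that comes to -73.7 kcal/mol in electronic energy between the separate, relaxed molecules of the two sides at ωB97M-V/def2-TZVP//B3LYP-D3(BJ)/def2-SVP in the gas phase.

Next, the saddle point itself, which has a single imaginary frequency of 333i cm-1. The path has a single stage. The optimised structure has the forming bond with a C8-C9 distance of 2.55 Å at the transition state. The forecast of 2.45 Å for C8-C9 was 0.10 Å too short, which counts as a hit. At the other end of the dipole the calculation has a C2-C3 distance of 2.23 Å. The forecast of 2.25 Å for C2-C3 was 0.02 Å too long, which counts as a hit. C2-C3 at the transition state, 2.23 Å, is shorter than C8-C9, 2.55 Å. For comparison, the new ring has a C8-C9 distance of 1.53 Å at the product end of the path and a C2-C3 distance of 1.52 Å. Along the motion through the saddle point, C8-C9 makes up 30% of the stretching of the two forming bonds in the imaginary mode, and C2-C3 makes up 70% of the stretching of the two forming bonds in the imaginary mode.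

A note on terms for the bonding: the charges are IAO charges and the bond orders are of Wiberg's kind, in the IAO basis, at B3LYP-D3(BJ)/def2-SVP. The two new bonds carry a C8-C9 bond order of 0.20 at the transition state and a C2-C3 bond order of 0.30. Among the bonds present from the start, the calculation has a C9-C3 bond order of 2.49, a C8-C6 bond order of 1.18 and a C2-N4 bond order of 1.38. Between the partners, partner A has given up 0.06 e of charge at the transition state, and partner B has taken up 0.06 e of charge at the transition state. C8-C9 has made 20% of its change in bond order at the transition state, and C2-C3 has made 30% of its change in bond order. On average the two forming bonds stand at 25% of their change in bond order. The blind forecast that the transition state would be early holds: the saddle point is early.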